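The forecaster had before it the drawn structures of a single step, `COc1n[nH:4][cH:9][cH:2]1>>COC1=[C+:2][CH2:9][NH:4][N-]1`, the list of bonds that change, and the method to be used. It had no geometry, no energy and no bond order from the calculation. What the drawings show can be said plainly. The reactant `COc1[cH:2][cH:9][nH:4]n1` is a five-membered ring with two adjacent nitrogen atoms and a methoxy group on the ring carbon next to C2. The hydrogen H2 stands on C2. In the product `COC1=[C+:2][CH2:9][NH:4][N-]1` it stands on the neighbouring ring carbon C9, which already carries one hydrogen and is bonded to N4. C2-H2 breaks and C9-H2 forms. The reacting atoms C2, H2 and C9 make up a ring of three atoms at the transition state. As drawn, the product has a formal positive charge on C2 and a formal negative charge on the nitrogen next to N4.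

From these drawings the forecaster reasoned that the migrating hydrogen would have to bridge two carbons at once, with poor overlap. It reasoned further that the cyclic stabilisation of the reactant ring would have to be given up on the way. The forecaster concluded that both costs should show in the barrier, and it expected a value beyond ordinary thermal reach. The forecaster judged that the product should lie high above the reactant, so that the transition state should look like the product. The hydrogen was therefore expected to sit closer to C9 than to C2. The forecaster pictured a bridging arrangement in which both distances would be stretched beyond an ordinary carbon-hydrogen bond.

The geometry comes before the energies. The hydrogen starts with C2-H2 measuring 1.09 Å at the reactant end of the path. At the saddle point the calculation gives C9-H2 at 1.17 Å and C2-H2 at 1.61 Å at the transition state. The new bond ends with C9-H2 measuring 1.11 Å at the product end of the path.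

How far the two bonds have changed is a question of bond orders, and here charges are IAO charges and bond orders are Wiberg bond orders in the IAO basis, at B3LYP-D3(BJ)/def2-SVP. The calculation gives C9-H2 with a bond order of 0.69 at the transition state and C2-H2 with a bond order of 0.21. Expressed as progress, the two forming and breaking bonds have made 78% of their change in bond order on average. On the relation of the two, at the transition state, C2-H2 and C9-H2 are about equally far along. The ring bonds at C9 are described by C9-C2 with a bond order of 1.16 at the transition state and N4-C9 with a bond order of 1.06. As for the shape of the path, the path runs in one stage.

The charge on the migrating atom can be followed as well. The calculation gives 0.15 e on H2 at the reactant end of the path and 0.23 e on H2 at the transition state.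

The energies need a convention: unless something else is named, an energy here is an electronic energy at ωB97M-V/def2-TZVP on geometries from B3LYP-D3(BJ)/def2-SVP in the gas phase, and a barrier is counted from the minimum at the reactant end of the path. For this hydrogen shift the calculation gives a barrier of 80.5 kcal/mol in electronic energy above the minimum at the reactant end of the path at ωB97M-V/def2-TZVP//B3LYP-D3(BJ)/def2-SVP in the gas phase. The product end is described by a reaction energy of 79.1 kcal/mol in electronic energy between the minima at the two ends of the path at ωB97M-V/def2-TZVP//B3LYP-D3(BJ)/def2-SVP in the gas phase.

The guesses can now be taken one at a time. On the height of the saddle point, the blind forecast of 78.0 kcal/mol for the barrier in electronic energy above the minimum at the reactant end of the path at ωB97M-V/def2-TZVP//B3LYP-D3(BJ)/def2-SVP in the gas phase came out 2.5 kcal/mol too low. On where the saddle point lies along the path, the blind forecast that the transition state would be late holds: the transition state is late. For the forming bond, the blind forecast of 1.32 Å for C9-H2 at the transition state came out 0.15 Å too long, which counts as a hit. For the breaking bond, the forecast of 1.40 Å for C2-H2 came out 0.21 Å too short.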